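The forecaster in this case could see the drawn structures, the bonds that change, the level and the medium, and it could see no number of the calculation. What lay before it was this reaction: `c1coc(-[c:6]2[c:9]([O:3][CH2:4][CH:11]=[CH2:2])[cH:13][cH:5][cH:7][cH:10]2)c1>>c1coc([C@:6]2([CH2:2][CH:11]=[CH2:4])[C:9](=[O:3])[CH:13]=[CH:5][CH:7]=[CH:10]2)c1`. The step drawn here, read from left to right, is a Claisen-type [3,3]-sigmatropic rearrangement of an allyl vinyl or allyl aryl ether, sulfide or amine.

Reading the drawing, the allyl group stands on O3, and O3 is bonded to the ring carbon C9. The neighbouring ring carbon C6 carries the furan ring and no hydrogen. C4 is the end of the allyl group bonded to oxygen, and C2 is its far end, joined to C11 by the double bond. One bond forms and one breaks: C6-C2 forms, and O3-C4 breaks. Along with them, C9-O3 rises to a double bond, C4-C11 rises to a double bond, and C11-C2 drops to a single bond. The path in question has O3, C4, C11, C2, C6 and C9 in a chair-shaped ring at the transition state. In the product, C6 bears both the furan ring and the allyl unit, and C9 is a carbonyl carbon. The carbon ring, a benzene ring in the reactant, holds two carbon-carbon double bonds beside that carbonyl group in the product.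

The forecaster reasoned that the ring would give up its benzene character in this same step. It expected the transition state and the product to lie high above the reactant for that reason. The furan ring was thought to lower the barrier a little through conjugation with C6, but the loss of the benzene ring was expected to outweigh that. The forecaster reasoned that the new bond would end on a quaternary carbon and that this would lengthen it. The forecaster argued that bond breaking would run ahead of bond making, mistakenly picturing the lone pairs of the ether oxygen easing a partial positive charge expected on the allyl carbon, when in fact that oxygen is leaving the carbon and draws electrons away from it. It concluded with one figure for the barrier and one length for each of the two bonds. The forecaster pictured both bonds roughly half made and half broken, and it concluded that the transition state would be central.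

Now the calculation, where energies are given in electronic energy at ωB97M-V/def2-TZVP//B3LYP-D3(BJ)/def2-SVP in the gas phase and a barrier is counted from the reactant at its lowest located minimum, unless something else is named. The climb from the reactant comes out as a 39.0 kcal/mol barrier above the reactant at its lowest located minimum, in electronic energy at ωB97M-V/def2-TZVP//B3LYP-D3(BJ)/def2-SVP in the gas phase. The blind forecast of 34.0 kcal/mol for the barrier in electronic energy above the reactant at its lowest located minimum at ωB97M-V/def2-TZVP//B3LYP-D3(BJ)/def2-SVP in the gas phase came out 5.0 kcal/mol too low. For the step as a whole, the calculation has a 13.2 kcal/mol reaction energy between the reactant and the product, each at its lowest located minimum, in electronic energy at ωB97M-V/def2-TZVP//B3LYP-D3(BJ)/def2-SVP in the gas phase.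

The geometry comes next. The forming bond appears with C6-C2 measuring 1.59 Å at the product end of the path, and the transition state has C6-C2 measuring 2.30 Å at the transition state. The forecast of 2.35 Å for C6-C2 came out 0.05 Å too long, which counts as a hit. The breaking bond appears with O3-C4 measuring 1.42 Å at the reactant end of the path, and the transition state has O3-C4 measuring 2.33 Å at the transition state. The forecast of 2.15 Å for O3-C4 came out 0.18 Å too short.

The electronic side of the same structure needs one convention: bond orders are Wiberg bond orders in the IAO basis and charges are IAO charges, at B3LYP-D3(BJ)/def2-SVP. The two bonds that form and break carry a C6-C2 bond order of 0.31 at the transition state and an O3-C4 bond order of 0.20. Elsewhere in the six-atom ring the computed structure has a C9-O3 bond order of 1.51, a C4-C11 bond order of 1.59 and a C11-C2 bond order of 1.39. In the carbon ring the computed orders include a C13-C5 bond order of 1.61 and a C7-C10 bond order of 1.60. Along the path the bonds change in one stage.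

How far has each bond come at that point? C6-C2 has covered 34% of the way to its product bond order at the transition state, and O3-C4 has covered 80% of the way to its product bond order. By this measure C6-C2 falls short of the roughly halfway point that the forecaster pictured for both bonds, and O3-C4 lies beyond it. On average the two forming and breaking bonds stand at 57% of their change in bond order, with a synchronicity of 0.60 at the transition state. The blind forecast that the transition state would be central holds: the transition state is central.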